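Question: how high is the barrier of the step drawn below, and which numbers can the phrase "the barrier" stand for here?

The step is drawn as `[n:7]1c[nH]c2n([C@@H]3O[C@@H](CC3)COC(=O)OCCCC)cnc2c1=O.C[CH2:5][Br:1]>>[nH]1c2n([C@@H]3O[C@H](COC(OCCCC)=O)CC3)cnc2c([n+:7](c1)[CH2:5]C)=O.[Br-:1]`. In the substrate, N7 is a ring nitrogen that bears no hydrogen; its two ring neighbours are the carbonyl carbon and a ring carbon with one hydrogen. In the bromoethane, C5 carries Br1, a methyl group and two hydrogens. In the products, N7 carries the ethyl group and a formal positive charge, and Br1 stands alone as bromide. N7-C5 forms and C5-Br1 breaks.

The step is a displacement of halide from an alkyl halide by a pyridine-type ring nitrogen.

How high does the saddle point lie? How far does the number move with the kind of energy, and how far with the zero of the count?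

To begin the answer, numbers mean gas-phase electronic energy, counted from the separate molecules, unless said otherwise. The neural network potential OrbMol v2 provided both energies and geometries. On that footing this step has a barrier of 20.5 kcal/mol above the isolated molecules, in electronic energy. The barrier comes from a single starting conformer.

The next kind of energy is free energy. Its low modes are treated after Grimme: each vibration's entropy lies between that of a harmonic oscillator and that of a free rotor, the softer vibration standing closer to the rotor, while zero-point energy and enthalpy stay harmonic. The barrier from the separate molecules goes up by 13.8 kcal/mol once free energy (low modes treated after Grimme, at 298 K and 1 atm) replaces electronic energy. That places the step at a barrier of 34.3 kcal/mol above the isolated molecules, in free energy.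

From where is the barrier counted? Two partners offer two zeros: the separate molecules, and the minimum in which the two lie side by side. The electronic barrier is 7.6 kcal/mol higher from the partners' complex than from the separated molecules. On the second count the step shows a barrier of 28.1 kcal/mol above the complex of the two partners, in electronic energy. The same saddle point also carries a barrier of 29.5 kcal/mol above the complex of the two partners, in free energy. The potential approximates ωB97M-V with def2-TZVPD.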